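What can be said about this barrier before anything is computed for this molecule? The sceptic's answer begins with the drawings alone. The reactant is `C=[C:5]([NH:6][NH:2]O)[CH3:4]`. C5 carries three things: a terminal methylene end, the carbon C4 with its three hydrogens, and the nitrogen N6. N6 is bonded to N2, and N2 bears an oxygen with its hydrogen as well as H2. The products are `[CH4:4]` and `C=[C-:5]/[NH+:6]=[N:2]\O`. Reading one side against the other, C4-C5 breaks, N2-H2 breaks, and C4-H2 forms. C4 leaves with H2 as a separate molecule, and the fragment that stays is drawn with a formal negative charge on C5 and a formal positive charge on N6. N2-N6 is drawn single in the reactant and double in the product, so it rises to a double bond.

Which earlier calculations may be consulted for such a step, and by what are they grouped? The class is defined by the bonds that form, break and change their bond order (C4-H2 forms, C4-C5 and N2-H2 break, and N2-N6 changes its bond order), by one reactant molecule and by the RGD1 data set, computed anew at B3LYP-D3(BJ)/def2-SVP; nothing else is shared by rule. The numbers of the class are counted over 30 of the reactions of this class from the RGD1 data set that we have computed anew, each with a path of our own that joins its two ends.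

An energy is now needed, and it has to be clear what kind of energy it is. Throughout, what follows is electronic energy at ωB97M-V/def2-TZVP on geometries from B3LYP-D3(BJ)/def2-SVP in the gas phase wherever nothing else is named, with each barrier counted from the minimum at the reactant end of the path. How high do the grouped reactions lie? Their statistics give a median barrier of the class of 74.1 kcal/mol in electronic energy above the minimum at the reactant end of the path. That median is the anchor, and it belongs to the group, not to this molecule.

What does the card say for this reaction itself, and how did that turn out? Set beside the later calculation, the class card's estimate of 74.0 kcal/mol for the barrier in electronic energy above the minimum at the reactant end of the path at ωB97M-V/def2-TZVP//B3LYP-D3(BJ)/def2-SVP in the gas phase, made without this reaction, came out 20.2 kcal/mol too low. How trustworthy is such a procedure over the counted reactions? The test of leaving members out yields a mean absolute error of 8.5 kcal/mol for the card's own estimate of the barrier in electronic energy (the median of the other members), each member left out in turn. Counted another way, for 13% of the members the left-out estimate lies within two kcal/mol of the calculated barrier.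

What did the calculation on the molecule itself find? The climb comes out as a barrier of 94.2 kcal/mol in electronic energy above the minimum at the reactant end of the path at ωB97M-V/def2-TZVP//B3LYP-D3(BJ)/def2-SVP in the gas phase. And where does the path end? The products' side stands at a reaction energy of 58.4 kcal/mol in electronic energy between the minima at the two ends of the path at ωB97M-V/def2-TZVP//B3LYP-D3(BJ)/def2-SVP in the gas phase. On the place of the saddle point along the path, this is a late transition state.

The lengths remain. What spread do the counted transition states show for the new bond to hydrogen? The range runs between a 10th-percentile C4-H2 length of 1.32 Å at the transition states of the class and a 90th-percentile C4-H2 length of 1.51 Å. For the carbon-carbon bond the statistics hold a median C4-C5 length of 2.46 Å, and for the bond from nitrogen to hydrogen a 90th-percentile N2-H2 length of 1.40 Å.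

How did the card's lengths do for this reaction? For the forming bond, the class card's estimate of 1.44 Å for C4-H2 at the transition state, made without this reaction, came out 0.13 Å too long. For the carbon-carbon bond, the class card's estimate of 2.46 Å for C4-C5 at the transition state, made without this reaction, came out 0.21 Å too long. For the bond from N2 to its hydrogen, the class card's estimate of 1.26 Å for N2-H2 at the transition state, made without this reaction, came out 0.14 Å too short. The optimised saddle point of this reaction itself has C4-H2 at 1.31 Å and C4-C5 at 2.25 Å and N2-H2 at 1.40 Å at the transition state.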